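`c1[cH:8][c:9]([c:7](nc1)[NH2:3])-[c:2]1[n:1]c2cc(Br)cnc2[n:10]1-[c:4]1[cH:6]cc(cc1)C(C)(C)C`

The bond C2-C9 is the part that moves, and I want to see what hangs on each end of it. `c1[cH:8][c:9]([c:7](nc1)[NH2:3])-[c:2]1[n:1]c2cc(Br)cnc2[n:10]1-[c:4]1[cH:6]cc(cc1)C(C)(C)C` What happens here is a rotation about the bond that joins two aromatic rings, through the flat form. I read the drawing. C2 sits in a five-membered ring, and that ring is fused to a pyridine ring carrying bromine. C9 sits in a separate six-membered ring with one ring nitrogen. An aryl ring hangs from N10 through C4, and a tert-butyl group sits opposite C4 on that aryl ring. I have my tool for this walk. Behind both geometries and energies stands a neural network potential named OrbMol v2. Now I look at the neighbours of the turning bond. Around C2-C9, N1 is bare, N10 bears an aryl ring, C8 bears a hydrogen and C7 bears an amino group. Going through the plane brings N10 past C8 and N1 past C7. I take that passage alone. The passage with N10 facing C7 was not computed. I keep my eye on H3, on the amino nitrogen, and on H8, on the pyridine ring. I keep my eye on C4 too, the aryl carbon bonded to N10. Questions come to me now. How far apart do the ring planes sit? Which atoms meet at the crossing? Does the turning bond stretch? Does the aryl ring on N10 sit still? What does the crossing cost, and where does the path end? I take the shape along the path. The angle between the two ring planes moves from about 35° through 0° at the top of the barrier to about 35°. The torsion N10-C2-C9-C7 measures 180° at the top of the barrier. At the top of the barrier, where N10 meets C8, C4···H8 is down to 2.28 Å. At the top of the barrier, where N1 meets C7, N1···H3 is down to 1.92 Å. C2-C9 stays at 1.47 Å throughout. The angle C2-C9-C7 keeps the value 121° from start to end. C4-N10 turns as well on the way. Now I turn to the energies. Barriers start from the starting form, as gas-phase electronic energy, except where stated. The path crosses a saddle point 2.1 kcal/mol above the start in electronic energy, and I also get a free energy barrier of 2.4 kcal/mol at 298 K (low modes treated after Grimme). The path was followed from a single initial conformer. The end lies at 0.1 kcal/mol in electronic energy against the start, which counts as level. In free energy at 298 K, end minus start is 0.0 kcal/mol. The potential approximates ωB97M-V/def2-TZVPD.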